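`CC[C:9]#[N+:3][O-:6].CS/[CH:5]=[CH:7]/C`

An ethyl group sits on C9, the carbon end of `CC[C:9]#[N+:3][O-:6]`, where C9 is bonded to N3 and N3 to O6. In `CS/[CH:5]=[CH:7]/C` the two carbons of the double bond each carry one group: a methylthio group on C5 and a methyl group on C7. The reaction as drawn is `CC[C:9]#[N+:3][O-:6].CS/[CH:5]=[CH:7]/C>>CC[C:9]1=[N:3][O:6][C@H:7](C)[C@H:5]1SC`.

As drawn, from left to right, this step is a 1,3-dipolar cycloaddition of a nitrile oxide to an alkene.

What changes in the drawing? Two bonds form, C9-C5 and O6-C7. C5-C7 drops to a single bond, and C9-N3 drops to a double bond. The product `CCC1=NO[C@H](C)[C@H]1SC` carries a ring of five atoms.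

What should such a step cost? The forecaster reasoned that the alkene's highest occupied orbital should be largest on the carbon remote from sulfur. It reasoned that joining C9 to C5 would therefore be a mismatch that raises the barrier. The forecaster expected a further cost from the ethyl group meeting the methylthio group. It expected a barrier above that of a plain nitrile oxide adding to a monosubstituted alkene.

What should the step release? The forecaster reasoned that two pi bonds would become two sigma bonds and that the high-energy dipole would be lost. It expected a strongly negative reaction energy. It thought that the ring and the lost donation from sulfur would take back a little.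

How high is the barrier, then? Energies are given in electronic energy at ωB97M-V/def2-TZVP//B3LYP-D3(BJ)/def2-SVP in the gas phase and a barrier is counted from the separated molecules, unless something else is named. The step has a barrier of 14.8 kcal/mol at ωB97M-V/def2-TZVP//B3LYP-D3(BJ)/def2-SVP in the gas phase, in electronic energy, above the separated molecules. The blind forecast of 15.0 kcal/mol for the barrier in electronic energy above the separated molecules at ωB97M-V/def2-TZVP//B3LYP-D3(BJ)/def2-SVP in the gas phase was 0.2 kcal/mol too high, which counts as a hit.

From where is a barrier counted? A second starting point gives a barrier of 20.9 kcal/mol at ωB97M-V/def2-TZVP//B3LYP-D3(BJ)/def2-SVP in the gas phase, in electronic energy, above the complex of the two partners. Counted from the complex of the two partners the barrier in electronic energy at B3LYP-D3(BJ)/def2-SVP in the gas phase is 8.5 kcal/mol higher than counted from the separated molecules. Keep basis-set superposition in mind: with a double-zeta basis, partners that sit close use each other's basis functions, so the complex and the saddle point both come out a few kcal/mol too low relative to the separated molecules.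

What do other levels make of the same structures? The barrier in electronic energy above the separated molecules in the gas phase, always with the saddle point and the minima on both sides as optimised at B3LYP-D3(BJ)/def2-SVP, comes to 9.8 kcal/mol at B3LYP-D3(BJ)/def2-SVP, 13.4 kcal/mol at PBE0-D3(BJ)/def2-TZVP, 14.2 kcal/mol at ωB97X-D/def2-SVP and 14.8 kcal/mol at ωB97M-V/def2-TZVP. Set against B3LYP-D3(BJ)/def2-SVP, PBE0-D3(BJ)/def2-TZVP//B3LYP-D3(BJ)/def2-SVP raises the barrier, counted from the separated molecules, by 3.6 kcal/mol; both barriers are in electronic energy in the gas phase. In the second comparison, set against B3LYP-D3(BJ)/def2-SVP, ωB97X-D/def2-SVP//B3LYP-D3(BJ)/def2-SVP raises the barrier, counted from the separated molecules, by 4.4 kcal/mol; both barriers are in electronic energy in the gas phase.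

Where does the step lead? The path has a -44.2 kcal/mol reaction energy at ωB97M-V/def2-TZVP//B3LYP-D3(BJ)/def2-SVP in the gas phase, in electronic energy, between the minima at the two ends of the path. The same path shows a -36.1 kcal/mol reaction energy at B3LYP-D3(BJ)/def2-SVP in the gas phase, in electronic energy, between the minima at the two ends of the path. The step has a -50.3 kcal/mol reaction energy at ωB97M-V/def2-TZVP//B3LYP-D3(BJ)/def2-SVP in the gas phase, in electronic energy, between the separate, relaxed molecules of the two sides. The blind forecast of -46.0 kcal/mol for the reaction energy in electronic energy between the separate, relaxed molecules of the two sides at ωB97M-V/def2-TZVP//B3LYP-D3(BJ)/def2-SVP in the gas phase was 4.3 kcal/mol too high.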